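`C1CC([C:5]([CH2:7][CH2:3][CH:9]=[CH2:4])=[CH2:6])C1`

Notes to self, starting with the substituents: the reacting frame carries one group, a cyclobutyl ring on C5. Everything else on the reacting atoms is hydrogen. C5 itself has no hydrogen, C9 has one, and C3, C4, C6 and C7 are all methylene carbons. The whole molecule is a hydrocarbon, with no heteroatom anywhere.

The reaction as drawn: `C1CC([C:5]([CH2:7][CH2:3][CH:9]=[CH2:4])=[CH2:6])C1>>C1CC([C:5](=[CH2:7])[CH2:6][CH2:4][CH:9]=[CH2:3])C1`.

The step drawn here, read from left to right, is a Cope rearrangement.

Now the walk along the chain in the reactant. C6 is a terminal methylene, double-bonded to C5. C5 holds the cyclobutyl ring and is singly bonded to C7. C7 is bonded to C3, and C3 to C9. C9 is double-bonded to C4, the other terminal methylene. This makes the reactant a diene whose two double bonds are kept apart by the two methylene carbons C7 and C3.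

The cyclobutyl ring has four carbons, and its attachment carbon stands next to C5. That ring is a spectator: none of its bonds is on the list of changes, and its link to C5 stays intact.

In the step, C4-C6 forms and C3-C7 breaks. C3-C9 rises to a double bond and C5-C7 rises to a double bond. C4-C9 drops to a single bond and C5-C6 drops to a single bond.

In the product, C7 and C3 are the terminal methylenes, while C6 and C4 are the two methylene carbons in the chain. C5 still bears the cyclobutyl ring, and C9 still bears its one hydrogen.

Strip the labels and the two sides are one compound: `C=CCCC(=C)C1CCC1` on the left and `C=CCCC(=C)C1CCC1` on the right. The labels alone tell them apart.

At the saddle point the reacting atoms C6, C5, C7, C3, C9 and C4 form a ring of six atoms, in a chair.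

A bond's progress is the share made of its change in Wiberg bond order from end to end of the path; the energies, electronic, in the gas phase, at B3LYP-D3(BJ)/def2-SVP, count from the minimum at the reactant end of the path.

32.9 kcal/mol is the barrier, 0.0 kcal/mol the reaction energy.

The saddle point has C4-C6 at 2.05 Å (bond order 0.50) and C3-C7 at 2.05 Å (bond order 0.50).

At the saddle point the two forming and breaking bonds have come 50% of their way on the mean; its class, 509 steps computed alike, has a median of 49%, with eight of ten from 47% to 53%: this step lies inside that span.

These steps split at their median reaction energy, -2.0 kcal/mol: the half with the lower reaction energies has its saddle points at a median of 48%, the other half at 50%: in this class the bonds have come less far at the saddle points of the steps with the lower reaction energies; this step is of the half with the higher reaction energies.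

Three classes, computed alike and ordered by their median reaction energies, each with that median and, behind it, the median of how far the bonds have come at its saddle points: 149 steps of the kind a 1,3-dipolar cycloaddition of a nitrile imine to an alkyne: -107.9 kcal/mol, 15%; 43 steps of the kind a 4 pi electrocyclic ring closure of a pentadienyl cation: -19.5 kcal/mol, 29%; this step's own class, 509 steps: -2.0 kcal/mol, 49%.

In this step's class the bonds have come within 4 points of the class's median in eight of ten or more of the steps: so much to allow for on a next step of the class; less far the lower that next step's reaction energy.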